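How high is the barrier of the step `C[C:4](=[O:10])[C:2](c1ccccn1)=[C:6]=[O:1].CO[C:5]#[CH:9]>>CO[c:5]1[c:6](=[O:1])[c:2](-c2ccccn2)[c:4](C)[o:10][cH:9]1` at each level of theory, with one set of optimised structures used throughout?

Two bonds have to form: O10-C9 joins the carbonyl oxygen of the acetyl group to the hydrogen-bearing end of the triple bond, and C6-C5 joins the central ketene carbon to the carbon that carries the methoxy group. No bond has to break outright, but the drawn bond orders change around the ring. O10-C4 drops to a single bond, C2-C6 drops to a single bond, C4-C2 rises to a double bond, and C9-C5 drops to a double bond. The atoms C5, C6, C2, C4, O10 and C9 make up the six-membered ring of the product, with the pyridine ring on C2, the methyl group on C4 and the methoxy group on C5.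

As drawn, from left to right, this step is a [4+2] cycloaddition of an alpha-oxoketene with an alkyne to a 4H-pyran-4-one.

The saddle point and the minima on both sides were optimised at B3LYP-D3(BJ)/def2-SVP, and every other level here is a single point on those geometries. How high is the barrier at the level of the optimisation, what is the reaction energy there, and how large is the shift at each other level?

Throughout, the level is B3LYP-D3(BJ)/def2-SVP in the gas phase and the energies are given in electronic energy, unless something else is named; a barrier is counted from the separated molecules.

The calculation gives a barrier of 21.9 kcal/mol in electronic energy above the separated molecules at B3LYP-D3(BJ)/def2-SVP in the gas phase. For the whole step, the same structures carry a reaction energy in electronic energy between the separate, relaxed molecules of the two sides at B3LYP-D3(BJ)/def2-SVP in the gas phase that comes to -64.6 kcal/mol.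

Staying with the same basis set, the next level yields a barrier of 28.4 kcal/mol in electronic energy above the separated molecules at B3LYP/def2-SVP//B3LYP-D3(BJ)/def2-SVP in the gas phase. Beside it stands a reaction energy in electronic energy between the separate, relaxed molecules of the two sides at B3LYP/def2-SVP//B3LYP-D3(BJ)/def2-SVP in the gas phase that comes to -57.8 kcal/mol. In electronic energy in the gas phase, the change from B3LYP-D3(BJ)/def2-SVP to B3LYP/def2-SVP//B3LYP-D3(BJ)/def2-SVP raises the barrier, counted from the separated molecules, by 6.5 kcal/mol.

What does a change of basis set alone do to the numbers? It brings a barrier of 25.6 kcal/mol in electronic energy above the separated molecules at B3LYP-D3(BJ)/def2-TZVP//B3LYP-D3(BJ)/def2-SVP in the gas phase, and for the whole step a reaction energy in electronic energy between the separate, relaxed molecules of the two sides at B3LYP-D3(BJ)/def2-TZVP//B3LYP-D3(BJ)/def2-SVP in the gas phase that comes to -56.3 kcal/mol. In electronic energy in the gas phase, the change from B3LYP-D3(BJ)/def2-SVP to B3LYP-D3(BJ)/def2-TZVP//B3LYP-D3(BJ)/def2-SVP raises the barrier, counted from the separated molecules, by 3.7 kcal/mol.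

Another functional on that basis set yields a barrier of 24.1 kcal/mol in electronic energy above the separated molecules at PBE0-D3(BJ)/def2-TZVP//B3LYP-D3(BJ)/def2-SVP in the gas phase. With it comes a reaction energy in electronic energy between the separate, relaxed molecules of the two sides at PBE0-D3(BJ)/def2-TZVP//B3LYP-D3(BJ)/def2-SVP in the gas phase that comes to -65.2 kcal/mol. In electronic energy in the gas phase, the change from B3LYP-D3(BJ)/def2-SVP to PBE0-D3(BJ)/def2-TZVP//B3LYP-D3(BJ)/def2-SVP raises the barrier, counted from the separated molecules, by 2.2 kcal/mol.

The remaining level, again on that basis set, yields a barrier of 30.3 kcal/mol in electronic energy above the separated molecules at ωB97X-D/def2-TZVP//B3LYP-D3(BJ)/def2-SVP in the gas phase. Its counterpart for the whole step is a reaction energy in electronic energy between the separate, relaxed molecules of the two sides at ωB97X-D/def2-TZVP//B3LYP-D3(BJ)/def2-SVP in the gas phase that comes to -58.4 kcal/mol. In electronic energy in the gas phase, the change from B3LYP-D3(BJ)/def2-SVP to ωB97X-D/def2-TZVP//B3LYP-D3(BJ)/def2-SVP raises the barrier, counted from the separated molecules, by 8.4 kcal/mol.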